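Which bonds change between the labelled atoms in `FC(F)[C:7]#[N+:8][S-:4].C[CH:3]=[O:1]>>C[C@@H:3]1[C:7](C(F)F)=[N:8][S:4][O:1]1`, and what barrier does this step carry?

In `FC(F)[C:7]#[N+:8][S-:4]`, C7 carries a difluoromethyl group and is triply bonded to N8, which bears a formal positive charge and is bonded to S4, which bears a formal negative charge. In `C[CH:3]=[O:1]`, C3 carries a methyl group and one hydrogen and is doubly bonded to O1.

As drawn, from left to right, this step is a 1,3-dipolar cycloaddition of a nitrile sulfide to a carbonyl group. This way round is one of two ways in which these two partners could add; calculation alone does not settle which way such partners take in an experiment.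

Two bonds form: C7-C3 joins the nitrile carbon to the carbonyl carbon, and S4-O1 joins the sulfur to the carbonyl oxygen. C3-O1 drops to a single bond, and C7-N8 is drawn double in the product. The product `C[C@H:3]1[O:1][S:4][N:8]=[C:7]1C(F)F` is an uncharged five-membered ring of C3, C7, N8, S4 and O1, and C3 is a stereocentre in it.

The barriers told here are electronic energies, all at B3LYP-D3(BJ)/def2-SVP; every barrier is taken from the separated molecules; no structure was relaxed in a solvent model: each such model acts on the gas-phase geometries as they are. For this step a barrier of 9.8 kcal/mol in the gas phase stands beside one of 11.3 kcal/mol in a conductor-like polarizable continuum model of toluene: a change of +1.5 kcal/mol. Taking the 52 counted steps of the class together, eight of ten shifts lie from +1.2 kcal/mol to +2.7 kcal/mol, around a median of +1.9 kcal/mol; this step, itself not counted, lies within that span; most steps that come with a remark of their own, like the one given above, were kept out of such counts. Turning to a further step of this class, add 1.9 kcal/mol to the value in the gas phase, and the result estimates that step's barrier in the conductor-like model of toluene; the margin on that is 0.8 kcal/mol, the span's greatest distance from the median; the margin is as wide as the shift scatters in the class and says nothing of a model's accuracy. Worked through for this step, 9.8 kcal/mol plus 1.9 kcal/mol equals 11.7 kcal/mol, while the conductor-like model of toluene gives 11.3 kcal/mol, so that 0.4 kcal/mol lies between the two, inside the margin; without the 1.9 kcal/mol of the rule the gap is 1.5 kcal/mol.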